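What happens, bond by bond, in the step `Cl[c:4]1nc[cH:8][n:6][n:3]1.CCC(=O)C(C)(C)[C:1]#[CH:7]>>CCC(=O)C(C)(C)[c:1]1[c:4](Cl)nc[cH:8][cH:7]1.[N:6]#[N:3]`, and how high is its barrier?

C4-C1 and C8-C7 have to form, and C4-N3 and N6-C8 have to break; N3 and N6 leave the ring as `[N:6]#[N:3]`. C1 and C7 take the place of N3 and N6 in the ring of `CCC(=O)C(C)(C)[c:1]1[cH:7][cH:8]cn[c:4]1Cl`. Partner A is `Cl[c:4]1nc[cH:8][n:6][n:3]1`, which bears N3, C4, N6 and C8, and partner B is `[CH:7]#[C:1]C(C)(C)C(=O)CC`, which bears C1 and C7. Chlorine sits on C4, and C8 carries a hydrogen. Partner A also holds a third ring nitrogen between C4 and the ring carbon next to C8. On partner B, C1-C7 is drawn as a triple bond; C7 carries a hydrogen and C1 carries a carbon with two methyl groups and the ketone group. The step drawn here, read from left to right, is a Diels-Alder reaction of a triazine or pyridazine with an alkyne in which dinitrogen leaves in the same kinetic step. From the saddle point the path followed at this level leads down to the aromatic ring and dinitrogen and passes the bicyclic adduct's geometry without stopping at a minimum.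

With different groups at both ends, how do the four bonds stand at the saddle point? The optimised structure has C4-C1 at 2.42 Å and C8-C7 at 2.01 Å and C4-N3 at 1.37 Å and N6-C8 at 1.39 Å at the transition state. For comparison, the ring of partner A has C4-N3 at 1.33 Å at the reactant end of the path and N6-C8 at 1.33 Å. Bond orders are Wiberg bond orders in the IAO basis, at B3LYP-D3(BJ)/def2-SVP. How far has each bond come? Of the two new bonds, the bond order of C4-C1 at the transition state, 0.26, is smaller than that of C8-C7, 0.43. On average the four forming and breaking bonds stand at 20% of their change in bond order at the transition state, and this is an early transition state. On timing, along the path C4-N3 lags behind C8-C7, and along the path C4-C1 changes before C4-N3. The path runs in two stages through a single transition state, with no minimum between them. Which motion carries the system across the saddle point? The saddle point has a single imaginary frequency of 518i cm-1, and C8-C7 makes up 68% of the stretching of the four forming and breaking bonds in the imaginary mode.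

Unless something else is named, an energy here is an electronic energy at ωB97M-V/def2-TZVP on geometries from B3LYP-D3(BJ)/def2-SVP in the gas phase and a barrier is counted from the separated molecules. Which pairing of frontier orbitals lies closer, the HOMO of partner A with the LUMO of partner B or the reverse? Here the gap from the HOMO of partner A to the LUMO of partner B at B3LYP-D3(BJ)/def2-SVP, 6.4 eV, is larger than the gap from the HOMO of partner B to the LUMO of partner A at B3LYP-D3(BJ)/def2-SVP, 4.1 eV. What does it cost to bend each partner into shape? The electronic distortion energy of partner B at B3LYP-D3(BJ)/def2-SVP in the gas phase, 16.1 kcal/mol, is smaller than that of partner A, 21.5 kcal/mol. Between them acts an electronic interaction energy of -20.1 kcal/mol between the two distorted partners at the transition state at B3LYP-D3(BJ)/def2-SVP in the gas phase.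

How high is the climb? The calculation gives a 24.2 kcal/mol barrier above the separated molecules, in electronic energy at ωB97M-V/def2-TZVP//B3LYP-D3(BJ)/def2-SVP in the gas phase. And where does the step end? It closes with a reaction energy of -101.6 kcal/mol between the separate, relaxed molecules of the two sides, in electronic energy at ωB97M-V/def2-TZVP//B3LYP-D3(BJ)/def2-SVP in the gas phase.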